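For the step `c1(cc([c:5]([O-:4])cc1)CNc1c2ccccc2ccc1)[N+]([O-])=O.[CH3:6][Br:7]>>c1c2c(NCc3[c:5]([O:4][CH3:6])ccc(c3)[N+]([O-])=O)cccc2ccc1.[Br-:7]`, how high is the barrier, and what lengths do O4-C6 and C6-Br7 have at the transition state?

The forecaster could see the structures, the bonds that change, the level and the medium; it could see no number of the calculation. In the substrate, O4 bears the negative charge and is bonded to ring atom C5. A nitro group stands para to C5, and the ring carbon next to C5 carries a methylene linked through nitrogen to a naphthyl group. In the bromomethane, C6 is bonded to Br7. O4-C6 forms and C6-Br7 breaks, which gives a methyl aryl ether and bromide. As drawn, the step is a substitution of halide by an aryloxide.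

The forecaster pictured O4 attacking C6 while bromide left from the opposite side in one step. It reasoned that the nitro group would spread the charge of O4 strongly into the ring and onto the nitro oxygens. It judged that this should make O4 a weak nucleophile. The forecaster argued that this anion should need a clearly greater barrier than a strongly basic alkoxide would. It reasoned that the overall reaction should be only modestly exothermic, since bromide would be a stable anion too. The forecaster concluded that the transition state should be fairly central. It expected O4-C6 to stay clearly above its final length there and C6-Br7 to stretch beyond its reactant value.

A neural network potential named OrbMol v2 yielded the geometries and energies. The scale is gas-phase electronic energy, from the two partners' complex, unless noted. For the height of the step, the computation returns an 18.0 kcal/mol barrier; the blind forecast of 17.0 kcal/mol for the barrier came out 1.0 kcal/mol too low. The barrier rests on a single starting conformer.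

GFN2-xTB gave the Wiberg bond orders and the charges. For the two partners, the substrate has given up charge at the transition state, while the bromomethane has taken up charge at the transition state. The optimised saddle point carries a bond order of 0.34 for O4-C6 at the transition state and a bond order of 0.58 for C6-Br7. On the ring side of the oxygen, the computed value is a bond order of 1.35 for C5-O4.

Now the breaking bond. The reactant side has C6-Br7 at 1.95 Å at the start of the path, and the saddle point shows C6-Br7 at 2.40 Å at the saddle point. The guess of 2.32 Å for C6-Br7 came out 0.08 Å too short.

Now the forming bond. The product side has O4-C6 at 1.44 Å at the end of the path, and the saddle point shows an O4-C6 separation of 1.98 Å at the saddle point. The forecast of 2.00 Å for O4-C6 proved 0.02 Å too long. The potential approximates ωB97M-V/def2-TZVPD.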